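Which bonds change in the step `COc1ccc([C@H:2]([C:5]#[CH:1])[O:8][S:4]C)cc1>>COc1ccc([CH:2]=[C:5]=[CH:1][S@@:4](C)=[O:8])cc1`, and what barrier does the calculation give for it?

C1-S4 has to be made and C2-O8 has to be broken. The step drawn here, read from left to right, is a [2,3]-sigmatropic rearrangement of a propargylic sulfenate to an allenyl sulfoxide. In the reactant, C2 is a stereocentre bearing one hydrogen, a para-methoxyphenyl ring, O8 and C5. C5 is triply bonded to C1, the alkyne end, which bears one hydrogen. O8 is singly bonded to S4, and S4 carries a methyl group. At the saddle point the reacting atoms form a ring of five atoms. In the product, the new C1-S4 bond makes S4 a stereocentre bearing the methyl group, O8 and C1. O8-S4 rises to a double bond, C1-C5 drops to a double bond, and C5-C2 rises to a double bond, which gives an allene running from C1 through C5 to C2, with the ring on C2.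

Electronic energies in the gas phase, barriers from the reactant at its lowest located minimum; both levels on geometries from B3LYP-D3(BJ)/def2-SVP. This step's barrier reads 18.1 kcal/mol at B3LYP-D3(BJ)/def2-SVP and 13.1 kcal/mol at B3LYP-D3(BJ)/def2-TZVP, a move by -5.0 kcal/mol. That move has a median of -5.2 kcal/mol in its class (138 steps computed alike) and runs from -6.1 kcal/mol to -4.3 kcal/mol in eight of ten: this step lies inside that span. What carries over to a next step computed alike is the barrier at B3LYP-D3(BJ)/def2-SVP plus the class's median, with an allowance of 0.9 kcal/mol, as an estimate of the barrier at B3LYP-D3(BJ)/def2-TZVP: no fewer than eight of ten counted steps lay within the allowance. If nothing is added, this step's barrier at B3LYP-D3(BJ)/def2-SVP is 5.0 kcal/mol off the one at B3LYP-D3(BJ)/def2-TZVP; the sum comes to 12.9 kcal/mol with the median, 0.2 kcal/mol away: within the allowance. This step is itself among the 138 steps counted.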